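How high is the barrier in `CC(C)(C)[C@H:3]([CH:5]=[CH2:1])[N+:4](C)(C)[O-:7]>>CC(C)(C)/[CH:3]=[CH:5]/[CH2:1][O:7][N:4](C)C`, and what does its transition state look like?

The forecaster reasoned that O7 would attack C1 while C3-N4 would break, in a single move with no intermediate. As drawn, from left to right, this step is a [2,3]-Meisenheimer rearrangement of an allylic amine oxide.

Let us read the drawing slowly before going on. C3 carries a hydrogen, a tert-butyl group, the vinyl unit and N4. N4 carries two methyl groups and O7, with a formal plus charge on N4 and a formal minus charge on O7. In the product O7 is still bonded to N4, and it is now bonded to C1 as well. N4 has lost its formal charge, and C3 is joined to C5 by a trans double bond. So C1-O7 forms and C3-N4 breaks. C1-C5 drops to a single bond, and C5-C3 rises to a double bond.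

Now follow the forecaster's thinking from those structures. The forecaster reasoned that the separated charges of the reactant would give way to a neutral product. It reasoned that a strong carbon-oxygen bond would replace a weak carbon-nitrogen bond to a cationic centre. It thought that the new alkene would carry more substituents than the old terminal one. The forecaster argued that the tert-butyl group on C3 should ease the loosening of C3-N4 and lower the barrier somewhat.

The transition state came next in its thinking. The forecaster pictured C3-N4 as strongly stretched at that point. It reasoned that the nitrogen-oxygen lone-pair system would readily let go of the secondary carbon. It thought that C1-O7 would still be long, since O7 would only be beginning to engage C1. Both distances should lie close to each other, with the breaking bond a little longer than the forming one. It judged that a clearly exothermic step should keep the transition state from being late. The forecaster reasoned that both partial bonds would stand roughly midway between their end values, and it concluded that the transition state would be central.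

Now we can turn to the calculation and take one quantity at a time. Unless something else is named, an energy here is an electronic energy at ωB97M-V/def2-TZVP on geometries from B3LYP-D3(BJ)/def2-SVP in the gas phase and a barrier is counted from the reactant at its lowest located minimum. The two ends of the path come first, and the calculation assigns the whole step a -19.6 kcal/mol reaction energy between the reactant and the product, each at its lowest located minimum, in electronic energy at ωB97M-V/def2-TZVP//B3LYP-D3(BJ)/def2-SVP in the gas phase. Between those ends stands the saddle point, with a barrier of 16.0 kcal/mol above the reactant at its lowest located minimum, in electronic energy at ωB97M-V/def2-TZVP//B3LYP-D3(BJ)/def2-SVP in the gas phase. The blind forecast of 22.0 kcal/mol for the barrier in electronic energy above the reactant at its lowest located minimum at ωB97M-V/def2-TZVP//B3LYP-D3(BJ)/def2-SVP in the gas phase turned out 6.0 kcal/mol too high.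

Next, the geometry, one bond at a time. The breaking bond sets out in the reactant with C3-N4 measuring 1.60 Å at the reactant end of the path. The optimised saddle point stands with C3-N4 measuring 1.95 Å at the transition state. The forecast of 2.15 Å for C3-N4 turned out 0.20 Å too long.

The forming bond has its end point in the product, with C1-O7 measuring 1.43 Å at the product end of the path. Back on the saddle point, the structure stands with C1-O7 measuring 2.55 Å at the transition state. The forecast of 2.05 Å for C1-O7 turned out 0.50 Å too short.

Distances are one view of the saddle point, and the electrons give another. The charges are IAO charges and the bond orders are of Wiberg's kind, in the IAO basis, at B3LYP-D3(BJ)/def2-SVP. The two bonds drawn as changing appear with a bond order of 0.12 for C1-O7 at the transition state and a bond order of 0.53 for C3-N4. The two carbon-carbon bonds of the chain appear with a bond order of 1.19 for C5-C3 and a bond order of 1.79 for C1-C5. The oxygen carries a charge of -0.71 e on O7 at the reactant end of the path and then a charge of -0.56 e on O7 at the transition state. Its neighbour carries a charge of 0.28 e on N4 at the reactant end of the path and then a charge of 0.23 e on N4 at the transition state.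

How far along its own change does each of the two bonds stand? C1-O7 stands at 11% of its change in bond order, and C3-N4 stands at 37% of its change in bond order. On average the two forming and breaking bonds stand at 24% of their change in bond order. At the transition state, C3-N4 is further along than C1-O7. The blind forecast that the transition state would be central does not hold: this is an early transition state.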